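`C[C@@:5]1(c2cccc([N+](=O)[O-])c2)[CH2:9][C:3](=O)[O:4]1`

Which bonds have to be made and broken here: C9-C3 and C5-O4 on the one hand, C9-C5 and O4-C3 on the other? You can read them off the reaction as drawn: `C[C@@:5]1(c2cccc([N+](=O)[O-])c2)[CH2:9][C:3](=O)[O:4]1>>C[C:5](c1cccc([N+](=O)[O-])c1)=[CH2:9].O=[C:3]=[O:4]`. As drawn, from left to right, this step is a loss of carbon dioxide from a beta-lactone ([2+2] cycloreversion to an alkene).

Start with the reactant, `C[C@@:5]1(c2cccc([N+](=O)[O-])c2)[CH2:9][C:3](=O)[O:4]1`. What is in it? It holds a four-membered ring, and round that ring you meet C5, C9, C3 and O4, with O4 bonded back to C5. C3 is the carbonyl carbon of the lactone: besides C9 and O4 it carries one oxygen outside the ring, by a double bond, and it bears no hydrogen. C9 is a methylene carbon between C3 and C5. And C5? Its four neighbours are O4, C9, a methyl group and a benzene ring, and that benzene ring carries a nitro group meta to the point of attachment. Four different neighbours make C5 a stereocentre, and the drawing marks it as one.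

Now, what has to happen in the ring? Two of its bonds break, C9-C3 and C5-O4, and you will see that they stand opposite each other. Of the remaining two ring bonds, C9-C5 rises to a double bond, and O4-C3 rises to a double bond. What comes out? Two molecules. One is the alkene `[CH2:9]=[C:5](C)c1cccc([N+](=O)[O-])c1`, where the new double bond joins C5 to C9: C5 bears the methyl group and the nitrophenyl ring, C9 is a methylene end with two hydrogens, and the stereocentre is gone. The other, `O=[C:3]=[O:4]`, is carbon dioxide, with C3 now bearing O4 and the former carbonyl oxygen, each by a double bond.

On geometries from B3LYP-D3(BJ)/def2-SVP throughout: electronic energies in the gas phase, with barriers from the reactant at its lowest located minimum. This step's barrier is 33.5 kcal/mol at B3LYP/def2-SVP and 32.4 kcal/mol at B3LYP-D3(BJ)/def2-SVP: it moves by -1.1 kcal/mol. Eight of ten of the 166 steps of its class computed alike show a move between -1.3 kcal/mol and -0.5 kcal/mol, with a median of -0.8 kcal/mol: this step lies inside that span. In eight of ten or more of these steps the class's median, added to the barrier at B3LYP/def2-SVP, gave the barrier at B3LYP-D3(BJ)/def2-SVP to within 0.5 kcal/mol: on a next step of the class computed alike allow for that much. For this step too the sum came within the allowance: 32.7 kcal/mol, 0.3 kcal/mol from its barrier at B3LYP-D3(BJ)/def2-SVP.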